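`COC(=O)C[N+:6](=[CH2:4])[O-:9].C/[CH:2]=[CH:8]/C=O>>COC(=O)C[N:6]1[CH2:4][C@H:2](C)[C@@H:8](C=O)[O:9]1`

`C1CC1[N+:6](=[CH2:4])[O-:9].C/[CH:2]=[CH:8]/C=O>>C[C@H:2]1[CH2:4][N:6](C2CC2)[O:9][C@@H:8]1C=O`

The two reactions shown share their class: either one, taken from left to right as drawn, is a 1,3-dipolar cycloaddition of a nitrone to an alkene.

Same in both reactions: the alkene, with a methyl group on C2 and a formyl group on C8, and the nitrone core, where the methylene carbon C4 is double-bonded to N6 and N6 carries O9. Left-hand side: two separate molecules, the nitrone and the alkene. Right-hand side: one molecule, with a five-membered ring running N6, C4, C2, C8, O9 and back to N6. Two bonds form, C4-C2 and O9-C8. C4-N6 drops to a single bond, and so does C2-C8. The formal charges drawn on N6 and O9 on the left are gone on the right.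

The one changed group is the substituent on N6. In the (methoxycarbonyl)methyl member it is a methylene carbon carrying a methyl ester; in the cyclopropyl member, a three-membered carbon ring joined through one of its carbons. On the left-hand side it stands directly on N6, an atom whose bond to C4 changes. On the right-hand side it stands on N6 as well, outside the new ring. None of the group's own bonds changes. In the (methoxycarbonyl)methyl member, the ester part lies further off, one carbon away from N6.

A reaction energy is, for both members, the difference between the separate, relaxed molecules of the two sides, left-hand side subtracted from right-hand side; only the kind of energy changes; level and medium stay B3LYP-D3(BJ)/def2-SVP and the gas phase; structures are not part of the comparison: reactants and products are those of B3LYP-D3(BJ)/def2-SVP, and so are the harmonic frequencies; two reaction energies within 1.0 kcal/mol of each other are too close to call; otherwise the more negative one is named as the lower; the conditions behind a free energy are an ideal gas at 1 atm for each molecule, and 298.15 K; a product that is one molecule has less free motion than the two reactants had, and only the free energy counts that loss of entropy.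

Taken in electronic energy, the reaction energy is -29.9 kcal/mol in the (methoxycarbonyl)methyl member's case and -25.5 kcal/mol in the cyclopropyl member's; the difference comes to 4.4 kcal/mol, and the lower value belongs to the (methoxycarbonyl)methyl member.

The (methoxycarbonyl)methyl member has a reaction energy of -11.7 kcal/mol in free energy, the cyclopropyl member one of -8.7 kcal/mol; the difference comes to 3.0 kcal/mol, and the lower value belongs to the (methoxycarbonyl)methyl member.

The difference, the cyclopropyl member's reaction energy less the (methoxycarbonyl)methyl member's, is itself a reaction energy: that of a formal exchange, the cyclopropyl member's reaction run forwards and the (methoxycarbonyl)methyl member's run backwards.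

The step from electronic energy to free energy changes the reaction energy of the (methoxycarbonyl)methyl member by +18.2 kcal/mol and that of the cyclopropyl member by +16.8 kcal/mol; the difference reads +4.4 kcal/mol in electronic energy and +3.0 kcal/mol in free energy and so changes by 1.4 kcal/mol.

In this class, where 542 pairs of 654 reactions are counted, by size, reaction energies shift by 17.4 kcal/mol in the median and differences change by 0.5 kcal/mol; eight in ten differences change by no more than 1.0 kcal/mol; of 389 pairs with a lower member in electronic energy, that member is still the lower in free energy in 361, the other one in none, and the call is too close in 28; this pair was itself counted for the class.

On a further pair from this class, no correction is applied: the difference in electronic energy is taken over in free energy, and eight times out of ten that misses by 1.0 kcal/mol or less; the ranking is kept in 361 of 389 ranked pairs; a difference changes by 0.5 kcal/mol in the median, a reaction energy on its own shifts by 17.4 kcal/mol: at least twice as much; whether the harmonic treatment is right in itself, these counts do not say.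

This pair's own difference changes by 1.4 kcal/mol between the two settings, outside the rule's 1.0 kcal/mol; the ranking is the same both times: the (methoxycarbonyl)methyl member lies lower in electronic energy and in free energy.

How often such an estimate holds was counted on some computed cases of the class; for further cases it may hold less often.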